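How close can somebody get to the barrier and the transition state of this step from the drawn structures alone?

Let us begin with what the forecaster could see, and what not: it had the structures, the bonds that change, the level and the medium, and it saw no number from the calculation. Here is the step: `C/[CH:7]=[CH:8]/[CH:5]=[CH:1]/C#N.C[C:3]#[C:6]C#N>>C[C@H:7]1[CH:8]=[CH:5][C@@H:1](C#N)[C:6](C#N)=[C:3]1C`. The step drawn here, read from left to right, is a Diels-Alder reaction with an alkyne as the dienophile. Partner A is `C/[CH:7]=[CH:8]/[CH:5]=[CH:1]/C#N`, which bears C1, C5, C7 and C8, and partner B is `C[C:3]#[C:6]C#N`, which bears C3 and C6.

Take a moment to read those structures before anything else. In partner A, C7 carries a methyl group and C1 carries a cyano group, at the two ends of the chain. In partner B, C3 carries a methyl group and C6 carries a cyano group. Two bonds form, C7-C3 and C1-C6, and a six-membered ring closes. C8-C5 rises to a double bond, C7-C8 drops to a single bond, and C5-C1 drops to a single bond. C3-C6, a triple bond as drawn, is a double bond in the product.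

Now follow the reasoning from those structures. The forecaster reasoned that a cyano group on each partner would leave the electronics mismatched. It expected the linear alkyne to have to bend at the transition state. It thought the methyl groups on C7 and C3 would get in each other's way. The forecaster reasoned that the mismatch and the two methyl groups would push the barrier above that of an unsubstituted parent case. The forecaster reasoned that the cyano-bearing terminus of the diene would be the more reactive site. It expected C1-C6 to be the shorter bond, and it expected C7-C3 to be the longer one. It concluded that two long forming bonds and the consumption of a triple bond would make the transition state early.

Now let us put the same questions to the calculation, one at a time. The saddle point it locates has a single imaginary frequency of 408i cm-1, and the path runs in one stage. At that point the reacting atoms form a ring of six atoms.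

How high is the climb? Here the level is PBE0-D3(BJ)/def2-SVP//B3LYP-D3(BJ)/def2-SVP in the gas phase, energies are told in electronic energy and a barrier is measured from the separated molecules, save where something else is named. Two figures describe it, and one is a barrier of 21.9 kcal/mol at B3LYP-D3(BJ)/def2-SVP in the gas phase, in electronic energy, above the separated molecules. The other is a barrier of 20.9 kcal/mol at PBE0-D3(BJ)/def2-SVP//B3LYP-D3(BJ)/def2-SVP in the gas phase, in electronic energy, above the separated molecules. The blind forecast of 23.0 kcal/mol for the barrier in electronic energy above the separated molecules at PBE0-D3(BJ)/def2-SVP//B3LYP-D3(BJ)/def2-SVP in the gas phase came out 2.1 kcal/mol too high.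

What goes into that climb? Reshaping each partner has its price: the electronic distortion energy of partner B at B3LYP-D3(BJ)/def2-SVP in the gas phase, 19.0 kcal/mol, is larger than that of partner A, 16.6 kcal/mol. Once distorted, the two meet with an electronic interaction energy of -13.8 kcal/mol between the two distorted partners at the transition state at B3LYP-D3(BJ)/def2-SVP in the gas phase. The other end of the step lies at a -60.4 kcal/mol reaction energy at PBE0-D3(BJ)/def2-SVP//B3LYP-D3(BJ)/def2-SVP in the gas phase, in electronic energy, between the separate, relaxed molecules of the two sides.

Next, the geometry of the two forming bonds, taken one by one. The optimised saddle point has a C7-C3 distance of 2.19 Å at the transition state. The forecast of 2.40 Å for C7-C3 came out 0.21 Å too long. The second forming bond appears with a C1-C6 distance of 2.43 Å. The forecast of 2.20 Å for C1-C6 came out 0.23 Å too short. In the finished ring the calculation has a C7-C3 distance of 1.51 Å at the product end of the path and a C1-C6 distance of 1.53 Å.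

Lengths are one measure, and the electrons give another. Bond orders are Wiberg bond orders in the IAO basis and charges are IAO charges, at B3LYP-D3(BJ)/def2-SVP. The forming bonds carry a bond order of 0.35 for C7-C3 at the transition state and a bond order of 0.23 for C1-C6. Around the ring stand a bond order of 1.37 for C8-C5, a bond order of 1.46 for C7-C8 and a bond order of 1.48 for C5-C1. The drawn triple bond shows a bond order of 2.29 for C3-C6. The motion through the saddle point involves both forming bonds: C7-C3 makes up 67% of the stretching of the two forming bonds in the imaginary mode, and C1-C6 makes up 33% of the stretching of the two forming bonds in the imaginary mode.

Now look at the partners as whole molecules. Their frontier orbitals offer one comparison: the gap from the HOMO of partner A to the LUMO of partner B at B3LYP-D3(BJ)/def2-SVP, 5.5 eV, is smaller than the gap from the HOMO of partner B to the LUMO of partner A at B3LYP-D3(BJ)/def2-SVP, 5.8 eV. At the saddle point, partner A has given up 0.09 e of charge at the transition state, and partner B has taken up 0.09 e of charge at the transition state.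

That leaves the question of how far along the path the saddle point stands. C7-C3 has covered 35% of the way to its product bond order at the transition state, and C1-C6 has covered 23% of the way to its product bond order. On average the two forming bonds stand at 29% of their change in bond order, with a synchronicity of 0.80 at the transition state. The blind forecast that the transition state would be early holds: the transition state is early. With the geometries unchanged, a better level, ωB97M-V/def2-TZVP, gives this step a barrier of 27.9 kcal/mol and a reaction energy of -54.7 kcal/mol.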